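`CC(=O)c1ccc(-c2cnc[c:1]([N:3]=[N+:9]=[N-:2])[n:5]2)cc1`

How high is the barrier of this step, and how far does the number differ from one level of theory to another?

Good question, and we will take it slowly, beginning with the drawing and leaving the numbers for later. The starting molecule has a six-membered ring with two nitrogen atoms. On that ring, C1 carries the azide group: N3 is bonded to C1, the central N9 comes next, and N2 stands at the end of the chain. Beside C1 in the ring sits the ring nitrogen N5. The other ring neighbour of N5 is the carbon that bears a phenyl ring, and that phenyl ring carries an acetyl group at its para position.

Now look at the step as drawn: `CC(=O)c1ccc(-c2cnc[c:1]([N:3]=[N+:9]=[N-:2])[n:5]2)cc1>>CC(=O)c1ccc(-c2cnc[c:1]3[n:3][n:9][n:2][n:5]23)cc1`. The end of the azide chain reaches the ring nitrogen, and the bond N5-N2 forms. The product has a five-membered ring of four nitrogens and one carbon, fused to the six-membered ring. The step drawn here, read from left to right, is an azide-tetrazole ring closure.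

Two questions are open. What does the saddle point between these structures cost at the level where its geometry was found? And what number does each other level give for that saddle point?

The saddle point and the minima on both sides were optimised at B3LYP-D3(BJ)/def2-SVP, and each other level is a single point on those geometries. For what comes next, the level is B3LYP-D3(BJ)/def2-SVP in the gas phase, the energies are given in electronic energy and a barrier is counted from the reactant at its lowest located minimum, unless something else is named. Start with the level that found the geometries. Here the calculation gives a barrier that comes to 21.6 kcal/mol in electronic energy above the reactant at its lowest located minimum at B3LYP-D3(BJ)/def2-SVP in the gas phase.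

Then come the single points. The first yields a barrier that comes to 21.5 kcal/mol in electronic energy above the reactant at its lowest located minimum at M06-2X/6-31G(d)//B3LYP-D3(BJ)/def2-SVP in the gas phase. The second yields a barrier that comes to 22.5 kcal/mol in electronic energy above the reactant at its lowest located minimum at ωB97X-D/def2-TZVP//B3LYP-D3(BJ)/def2-SVP in the gas phase.

That leaves the other end of the step, the product against the reactant. The optimisation level has a 4.5 kcal/mol reaction energy in electronic energy between the reactant and the product, each at its lowest located minimum at B3LYP-D3(BJ)/def2-SVP in the gas phase. The first single point provides a -2.4 kcal/mol reaction energy in electronic energy between the reactant and the product, each at its lowest located minimum at M06-2X/6-31G(d)//B3LYP-D3(BJ)/def2-SVP in the gas phase. The second provides a -0.2 kcal/mol reaction energy in electronic energy between the reactant and the product, each at its lowest located minimum at ωB97X-D/def2-TZVP//B3LYP-D3(BJ)/def2-SVP in the gas phase.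

Now return to the barriers and set each single point against the optimisation level, in the same order. From B3LYP-D3(BJ)/def2-SVP to M06-2X/6-31G(d)//B3LYP-D3(BJ)/def2-SVP the barrier, counted from the reactant at its lowest located minimum, moves by 0.1 kcal/mol: the two values count as about the same; both barriers are in electronic energy in the gas phase. For the second single point, from B3LYP-D3(BJ)/def2-SVP to ωB97X-D/def2-TZVP//B3LYP-D3(BJ)/def2-SVP the barrier, counted from the reactant at its lowest located minimum, moves by 0.9 kcal/mol: the two values count as about the same; both barriers are in electronic energy in the gas phase.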